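`C[N:1](C[C:4](N)=[O:2])[C:7]#N`

N1 carries a methyl group, a cyano group whose carbon is C7, and a methylene group that links it to C4. C4 is the carbonyl carbon of a primary amide: it holds O2 by a double bond and bears an amino group. The step as drawn is `C[N:1](C[C:4](N)=[O:2])[C:7]#N>>C[N:1]1C[C@@:4]1(N)[O:2][C:7]#N`. Steps of two public data sets, computed anew, with the same pattern of forming, breaking and order-changing bonds between the same elements make up its class.

Which atoms react? There are four: N1, C4, O2 and C7. N1 is a tertiary nitrogen with three carbon neighbours. C7 is bonded to N1 on one side and by a triple bond to an unlabelled nitrogen on the other, and that triple bond stands in both structures as drawn. O2 has C4 as its one neighbour. The methyl group, the methylene group and the amino group carry no reacting label, and all three stand in the product as well.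

Is anything gained or lost overall? Nothing is: one molecule gives one molecule, the two structures are isomers, and neither shows a formal charge.

Which bonds change? Two bonds form: N1-C4 and C7-O2. One bond breaks: N1-C7. C4-O2 drops to a single bond. The cyano group passes from N1 to O2 in the same step. At the saddle point, N1, C4, O2 and C7 form a ring of four atoms.

What is new in the product? It holds a ring of three atoms, made up of N1, the methylene carbon and C4. C4 now bears four different groups and is drawn with a defined configuration: its neighbours are N1, the methylene carbon, the amino nitrogen and O2, which carries the cyano group.

Geometries from B3LYP-D3(BJ)/def2-SVP; on them electronic energies in the gas phase, barriers from the minimum at the reactant end of the path. This step's barrier reads 84.6 kcal/mol at B3LYP/def2-SVP and 84.3 kcal/mol at B3LYP-D3(BJ)/def2-SVP, a move by -0.3 kcal/mol. Of its class 96 steps are computed alike: for them that move has a median of -0.3 kcal/mol, and eight of ten lie between -1.0 kcal/mol and +0.2 kcal/mol: this step lies inside that span. The class's median move, -0.3 kcal/mol, is small: what counts on a next step of this class computed alike is the allowance: the barrier at B3LYP/def2-SVP with the median added came within 0.7 kcal/mol of the barrier at B3LYP-D3(BJ)/def2-SVP in eight of ten or more of these steps. For this step the sum is 84.3 kcal/mol and the barrier at B3LYP-D3(BJ)/def2-SVP 84.3 kcal/mol: 0.0 kcal/mol apart, within the allowance; with nothing added the two barriers lie 0.3 kcal/mol apart; this step is itself among the 96 steps counted.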